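How high is the barrier when a nitrogen reaches for a carbon on its own chain? I write the step down: `C(CC[N:1]([C@H]1CO[C@H]([C@@H](O)Cn2c(=O)ccc3c2nc(cc3)OC)CC1)Cc1cc2OCCOc2nn1)[CH2:4][Br:9]>>C1[CH2:4][N+:1]([C@@H]2CC[C@@H]([C@H](Cn3c4nc(OC)ccc4ccc3=O)O)OC2)(CC1)Cc1cc2OCCOc2nn1.[Br-:9]`. In kind, the step is a cyclisation in which an amine expels bromide from its own chain.

I take the bonds one at a time. N1-C4 forms. C4-Br9 breaks. Nothing else changes, so I have two bonds to watch.

Now the neighbours. In the reactant, N1 carries three carbon groups: a ring carbon of the six-membered oxygen ring, a methylene leading to the fused ring system, and a chain of four carbons. C4 is the last carbon of that chain. It is a methylene, with two hydrogens, one carbon neighbour and Br9. In the product, N1 carries four carbons and a formal positive charge, and Br9 is a separate anion. The new ring in the product holds five atoms.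

I fix two reference lengths. The reactant has a C4-Br9 separation of 1.96 Å at the reactant end. The product has N1-C4 at 1.53 Å at the path's product end.

What do the two bonds look like at the saddle point? The transition state has N1-C4 measuring 2.12 Å and C4-Br9 at 2.53 Å at the saddle point.

How much bond is there in each? For these numbers, the Wiberg bond orders are those of GFN2-xTB. I read a bond order of 0.30 for N1-C4 at the saddle and a bond order of 0.54 for C4-Br9.

Now back to my opening question. Both geometries and energies come from a neural network potential named OrbMol v2. For the energies, gas-phase electronic energy is meant, counted from the minimum at the start of the path, if nothing else is said. The calculation puts this step at a barrier of 24.4 kcal/mol. The barrier belongs to one initial conformer.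

One question remains: where does the step finish? The ring closure comes with a 3.2 kcal/mol reaction energy, between the minima at either end, with the products still together as an ion pair. The potential approximates ωB97M-V with def2-TZVPD. The reaction energy is uphill only because nothing solvates the ions in the gas phase: in a polar solvent such a ring closure runs downhill, to the ammonium salt.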